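Bonds to make and break in `N=[C:4]=[N:9][CH2:5]O>>[H]/N=[CH:4]\[N:9]=[CH:5]\O`: C4-H5 forms, C5-H5 breaks. By its class are meant the steps of two public data sets, computed anew, that share its pattern of bonds formed, broken and changed in order between the same elements.

One molecule goes in and one comes out, with the same atoms, and the reactant has no ring. Reading the drawing from its left end: a terminal nitrogen carrying one hydrogen is double-bonded to C4, and C4 is double-bonded to N9 as well. That makes C4 the middle of a carbodiimide unit; it bears no hydrogen and no further substituent. N9 has one more neighbour, C5, and carries no hydrogen either. C5 is a methylene carbon with four single bonds: to N9, to a hydroxyl oxygen, to H5 and to a second hydrogen. So the reactant is a carbodiimide with a hydroxymethyl group on N9, five heavy atoms in an open chain.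

H5 starts on C5 and has to end on C4. These two carbons are joined to each other only through N9, so the hydrogen changes carbon across that nitrogen. At the saddle point C4, N9, C5 and H5 form a ring of four atoms. C5-N9 rises to a double bond in the same step, and N9-C4 drops to a single bond. The hydroxyl group and the terminal nitrogen with its hydrogen take no part in these changes as drawn: the carbon-oxygen bond stays single and the bond from C4 to that terminal nitrogen stays double.

New in the product are the C4-H5 bond and the double bond C5-N9: C4 now bears the former H5, and C5 bears the hydroxyl group and its one remaining hydrogen.

Counted from the minimum at the reactant end of the path: electronic energies, gas phase, geometries from B3LYP-D3(BJ)/def2-SVP throughout. The barrier of this step: 65.5 kcal/mol at M06-2X/def2-TZVP; 63.4 kcal/mol at ωB97M-V/def2-TZVP; the move, -2.1 kcal/mol. Its class, 44 steps computed alike, has a median of -1.3 kcal/mol for that change, with eight of ten from -2.4 kcal/mol to 0.0 kcal/mol: this step lies inside that span. In eight of ten or more of these steps the class's median, added to the barrier at M06-2X/def2-TZVP, gave the barrier at ωB97M-V/def2-TZVP to within 1.3 kcal/mol: on a next step of the class computed alike allow for that much. For this step the sum is 64.2 kcal/mol and the barrier at ωB97M-V/def2-TZVP 63.4 kcal/mol: 0.8 kcal/mol apart, within the allowance; with nothing added the two barriers lie 2.1 kcal/mol apart; this step is one of the 44 steps counted.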